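`[CH2:2]=[N+:3]=[N-:1].COC[C:5]#[N:4]`

The bonds of this step change in a ring of five reacting atoms at the saddle point, running C2, N3, N1, N4, C5 and closing on C2, and the reaction as drawn is `[CH2:2]=[N+:3]=[N-:1].COC[C:5]#[N:4]>>COC[C:5]1=[N:4][N:1]=[N:3][CH2:2]1`. The step drawn here, read from left to right, is a 1,3-dipolar cycloaddition of a diazo compound to a cyano group. The diazo compound `[CH2:2]=[N+:3]=[N-:1]` is a chain of three atoms: the methylene carbon C2, which bears two hydrogens, is doubly bonded to N3, which carries a formal positive charge, and N3 is doubly bonded to the terminal N1, which carries a formal negative charge. In `COC[C:5]#[N:4]`, C5 is triply bonded to N4 and bears a methoxymethyl group. Two bonds form: C2-C5 between the two carbons and N1-N4 between the two end nitrogens. C2-N3 drops to a single bond, and C5-N4 becomes a double bond. The product `COCC1=NN=NC1` is a five-membered ring that carries no formal charges. The two barriers are taken from the separated molecules; one level serves throughout, B3LYP-D3(BJ)/def2-SVP in the gas phase, for geometries and harmonic frequencies too; in this class two molecules meet at the saddle point. The zero-point energy is the vibrational energy left at absolute zero; the saddle point's share less the starting point's is added to the electronic barrier. A correction of +1.9 kcal/mol leads from this step's barrier of 14.1 kcal/mol in electronic energy to 16.0 kcal/mol with zero-point energy. Counted over 57 of the class's steps, the correction has a median of +1.4 kcal/mol; the middle four fifths reach from +0.9 kcal/mol to +1.8 kcal/mol; the step told here lies over that range. With only the electronic barrier of a further step in hand: add 1.4 kcal/mol, keep 0.5 kcal/mol as margin; at least four of five counted steps lay inside. On this step the rule predicts 15.5 kcal/mol, the calculation finds 16.0 kcal/mol, 0.5 kcal/mol away, inside the margin; the margin is the greater distance from the median to an end of the range, so a step past the end nearer the median may still fall inside it.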